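`C1C[N+:2]([O-:4])=[CH:1]C1.FC(F)C[C:8]#[CH:3]>>FC(F)C[C:8]1=[CH:3][C@@H:1]2CCC[N:2]2[O:4]1`

`C1C[N+:2]([O-:4])=[CH:1]C1.c1coc(C[C:8]#[CH:3])n1>>c1coc(C[C:8]2=[CH:3][C@H:1]3CCC[N:2]3[O:4]2)n1`

As drawn, from left to right, either reaction is a 1,3-dipolar cycloaddition of a nitrone to an alkyne.

One group separates the two alkynes: the difluoromethyl member carries a difluoromethyl group, and the oxazol-2-yl member carries in its place an oxazol-2-yl group, a five-membered ring of one oxygen, one nitrogen and three carbons, attached through the carbon between its oxygen and its nitrogen. The nitrone partner is shared. It is a five-membered ring in which N2 is double-bonded to C1 and bears O4, with a positive formal charge on N2 and a negative one on O4; three methylene groups complete the ring. In each alkyne, C3 is the terminal carbon and bears a hydrogen, while C8 bears a methylene group. The changed group hangs on that methylene, one carbon removed from the reacting atom C8.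

In both members two bonds form, C1-C3 and O4-C8, and no bond breaks. C1-N2 drops to a single bond, and C3-C8 drops to a double bond. O4 stays attached to N2. Each product has two fused rings and no formal charges: the new five-membered ring holds C1, C3, C8, O4 and N2, and it shares C1-N2 with the old ring. The methylene and its group stay on C8.

Which barrier is the lower is said only for gaps over 1.0 kcal/mol; the two barriers have the same kind of zero: the separated molecules; each structure is the one optimised at B3LYP-D3(BJ)/def2-SVP, whatever the level of its energy; the kind of energy and the medium stay the same throughout: electronic energy, in the gas phase.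

For the difluoromethyl member the barrier at B3LYP/def2-SVP is 11.1 kcal/mol, for the oxazol-2-yl member it is 12.4 kcal/mol, a gap of 1.3 kcal/mol with the difluoromethyl member as the lower.

At B3LYP-D3(BJ)/def2-SVP the barrier is 4.0 kcal/mol for the difluoromethyl member and 4.6 kcal/mol for the oxazol-2-yl member; at 0.6 kcal/mol apart the two are too close to call.

The change from B3LYP/def2-SVP to B3LYP-D3(BJ)/def2-SVP moves the difluoromethyl member's barrier by -7.1 kcal/mol and the oxazol-2-yl member's by -7.8 kcal/mol: the gap (the oxazol-2-yl member's barrier less the difluoromethyl member's) goes from +1.3 kcal/mol to +0.6 kcal/mol and so moves by 0.7 kcal/mol.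

With 266 pairs of 274 reactions of this class counted, by size, the median move is 7.4 kcal/mol for a barrier and 0.6 kcal/mol for a gap, and eight gaps of ten move by 1.1 kcal/mol or less; the order that is called at B3LYP/def2-SVP, in 181 pairs, stands at B3LYP-D3(BJ)/def2-SVP in 157, is turned round in 2 and is too close to call in 22; this pair is one of those counted.

If a further pair of this class is in question, the gap at B3LYP-D3(BJ)/def2-SVP is usually found within 1.1 kcal/mol of the gap at B3LYP/def2-SVP; a barrier by itself moves by 7.4 kcal/mol in the median, at least twice as far as a gap (0.6 kcal/mol); none of these numbers says how accurate either level is.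

This pair's gap moves by 0.7 kcal/mol, within the allowance of 1.1 kcal/mol; and the order that is called at B3LYP/def2-SVP cannot be called at B3LYP-D3(BJ)/def2-SVP.

How often such an estimate holds was counted on some computed cases of the class; for further cases it may hold less often.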